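What do I quote as the barrier of this step, when one saddle point comes with so many numbers?

Let us read the groups off the drawing: `C[C@H]1[C@H](C(F)(F)F)[C@@H:7]2[CH:5]=[CH:3][C@H:9]1[N:1]=[N:4]2>>C[C@H]1[C@H](C(F)(F)F)[CH:7]=[CH:5][CH:3]=[CH:9]1.[N:1]#[N:4]`. C7 carries N4 and stands next to the ring carbon with the trifluoromethyl group. C9 carries N1 and stands next to the ring carbon with the methyl group. N1 and N4 are joined by a double bond. C5 and C3 share another double bond, and this pair links C7 to C9. C9-N1 and N4-C7 must break, and dinitrogen leaves as a molecule of its own. C7-C5 and C9-C3 rise to double bonds, C5-C3 drops to a single bond, and N1-N4 rises to a triple bond.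

As drawn, from left to right, this step is a retro-Diels-Alder loss of dinitrogen from the bicyclic adduct of an azine and an alkene.

The forecaster reasoned that both carbon-nitrogen bonds should go in one synchronous event. It argued that the developing conjugation should stabilize the saddle point. The forecaster judged the methyl and trifluoromethyl groups to be spectators, and it expected only a slight effect from the trifluoromethyl group. The forecaster reasoned that the exceptional stability of the triply bonded leaving molecule should favour the products. It thought that losing the weak azo linkage and opening the cage should favour them as well.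

Now the energies. The level is ωB97M-V/def2-TZVP//B3LYP-D3(BJ)/def2-SVP in the gas phase, the energies are given in electronic energy and a barrier is counted from the reactant at its lowest located minimum, unless something else is named. Starting from the bare electronic energy, the calculation reaches a barrier that comes to 9.7 kcal/mol in electronic energy above the reactant at its lowest located minimum at ωB97M-V/def2-TZVP//B3LYP-D3(BJ)/def2-SVP in the gas phase. The blind forecast of 23.0 kcal/mol for the barrier in electronic energy above the reactant at its lowest located minimum at ωB97M-V/def2-TZVP//B3LYP-D3(BJ)/def2-SVP in the gas phase came out 13.3 kcal/mol too high.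

Zero-point energy is the vibrational energy that a molecule keeps even in its lowest vibrational state. With that term included, the saddle point has a barrier that comes to 7.9 kcal/mol in electronic energy with zero-point energy above the reactant at its lowest located minimum at ωB97M-V/def2-TZVP//B3LYP-D3(BJ)/def2-SVP in the gas phase. The barrier, counted from the reactant at its lowest located minimum, falls by 1.8 kcal/mol when electronic energy with zero-point energy takes the place of electronic energy at B3LYP-D3(BJ)/def2-SVP in the gas phase. Enthalpy comes next, with a barrier that comes to 8.1 kcal/mol in enthalpy above the reactant at its lowest located minimum at ωB97M-V/def2-TZVP//B3LYP-D3(BJ)/def2-SVP in the gas phase. The barrier, counted from the reactant at its lowest located minimum, falls by 1.6 kcal/mol when enthalpy takes the place of electronic energy at B3LYP-D3(BJ)/def2-SVP in the gas phase. Free energy follows, with a barrier that comes to 7.8 kcal/mol in free energy (harmonic, 1 atm) above the reactant at its lowest located minimum at ωB97M-V/def2-TZVP//B3LYP-D3(BJ)/def2-SVP in the gas phase. The barrier, counted from the reactant at its lowest located minimum, falls by 1.9 kcal/mol when free energy (harmonic, 1 atm) takes the place of electronic energy at B3LYP-D3(BJ)/def2-SVP in the gas phase. The low modes after Grimme give a barrier that comes to 7.8 kcal/mol in free energy (low modes after Grimme, 1 atm) above the reactant at its lowest located minimum at ωB97M-V/def2-TZVP//B3LYP-D3(BJ)/def2-SVP in the gas phase. The change of standard state brings a barrier that comes to 7.8 kcal/mol in free energy (harmonic, 1 M) above the reactant at its lowest located minimum at ωB97M-V/def2-TZVP//B3LYP-D3(BJ)/def2-SVP in the gas phase. With both changes in place, the saddle point has a barrier that comes to 7.8 kcal/mol in free energy (low modes after Grimme, 1 M) above the reactant at its lowest located minimum at ωB97M-V/def2-TZVP//B3LYP-D3(BJ)/def2-SVP in the gas phase.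

Now hold the structures fixed and change the method. Keeping the structures of the saddle point and of the minima on both sides as B3LYP-D3(BJ)/def2-SVP gave them, the barrier in electronic energy above the reactant at its lowest located minimum in the gas phase is 6.4 kcal/mol at B3LYP-D3(BJ)/def2-SVP, 5.1 kcal/mol at B3LYP-D3(BJ)/def2-TZVP, 8.6 kcal/mol at M06-2X/6-311+G(d,p), 9.2 kcal/mol at M06-2X/6-31G(d) and 9.7 kcal/mol at ωB97M-V/def2-TZVP. Take the shifts one at a time. Set against B3LYP-D3(BJ)/def2-SVP, B3LYP-D3(BJ)/def2-TZVP//B3LYP-D3(BJ)/def2-SVP lowers the barrier, counted from the reactant at its lowest located minimum, by 1.3 kcal/mol; both barriers are in electronic energy in the gas phase. Next, set against B3LYP-D3(BJ)/def2-SVP, M06-2X/6-311+G(d,p)//B3LYP-D3(BJ)/def2-SVP raises the barrier, counted from the reactant at its lowest located minimum, by 2.2 kcal/mol; both barriers are in electronic energy in the gas phase. Finally, set against B3LYP-D3(BJ)/def2-SVP, M06-2X/6-31G(d)//B3LYP-D3(BJ)/def2-SVP raises the barrier, counted from the reactant at its lowest located minimum, by 2.8 kcal/mol; both barriers are in electronic energy in the gas phase.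

Where does the step lead? The path has a reaction energy that comes to -38.2 kcal/mol in electronic energy between the minima at the two ends of the path at ωB97M-V/def2-TZVP//B3LYP-D3(BJ)/def2-SVP in the gas phase. The step shows a reaction energy that comes to -36.3 kcal/mol in electronic energy between the minima at the two ends of the path at B3LYP-D3(BJ)/def2-SVP in the gas phase. The reaction has a reaction energy that comes to -36.9 kcal/mol in electronic energy between the separate, relaxed molecules of the two sides at ωB97M-V/def2-TZVP//B3LYP-D3(BJ)/def2-SVP in the gas phase. The blind forecast of -55.0 kcal/mol for the reaction energy in electronic energy between the separate, relaxed molecules of the two sides at ωB97M-V/def2-TZVP//B3LYP-D3(BJ)/def2-SVP in the gas phase came out 18.1 kcal/mol too low.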